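I start with what is drawn. One partner is `CC(=O)[C:5]#[N+:3][O-:6]`. Its reacting atoms are C5, N3 and O6, in a row. C5 carries an acetyl group. N3 has a formal positive charge, O6 a formal negative one. The other partner is `CS(=O)(=O)/[CH:1]=[CH:9]/C`. Its reacting atoms are C1 and C9, joined by a double bond. C1 carries the methylsulfonyl group. C9 carries a methyl group. The two groups are drawn trans across the double bond.

Now the product, `CC(=O)[C:5]1=[N:3][O:6][C@H:1](S(C)(=O)=O)[C@H:9]1C`. It holds a ring made of C5, N3, O6, C1 and C9. I read off what has to happen. C5-C9 forms. O6-C1 forms. The triple bond C5-N3 drops to a double bond. The double bond C9-C1 drops to a single bond. The formal charges on N3 and O6 are gone. The sulfonyl group ends up on the carbon next to the ring oxygen, and the methyl group on the carbon next to C5.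

That leaves my questions. Do the two new bonds change together or one after the other? Where on the path does the transition state lie? How high is the barrier? How long are the two new bonds when the changes are over?

I need conventions before I take any number. For the energies: unless something else is named, an energy here is an electronic energy at B3LYP-D3(BJ)/def2-SVP in the gas phase, and a barrier is counted from the complex of the two partners. For the bonding: charges are IAO charges and bond orders are Wiberg bond orders in the IAO basis.

I walk the path from the reactant end. I want a point close to the top of the climb. What I look at there is the pair of contacts that close the ring, carbon to carbon on one side and oxygen to carbon on the other. The calculation finds that 26% into the stretch of the path in which the bonds change, the electronic energy at B3LYP-D3(BJ)/def2-SVP in the gas phase stands at 16.8 kcal/mol above the complex of the two partners; C5-C9 is 2.19 Å long (bond order 0.25), O6-C1 is 2.51 Å long (0.15).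

Where is the top itself? In the calculation, the transition state lies at 29% of the stretch of the path in which the bonds change. The reacting atoms form a ring of five atoms there.

How high is it? The top of this path corresponds to a barrier in electronic energy above the complex of the two partners at B3LYP-D3(BJ)/def2-SVP in the gas phase that comes to 16.9 kcal/mol. A second level on the same geometries yields a barrier in electronic energy above the complex of the two partners at ωB97M-V/def2-TZVP//B3LYP-D3(BJ)/def2-SVP in the gas phase that comes to 19.2 kcal/mol.

Next the sequence of the two new bonds. I need a marker for each bond, taken over the whole stretch. For the carbon-carbon contact, C5-C9 is half changed at 41% of the stretch of the path in which the bonds change. For the oxygen-carbon contact, O6-C1 is half changed at 58% of that stretch. As for the sequence, along the path C5-C9 changes before O6-C1.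

Is there a stop on the way, an intermediate between the two closures? Computed, the path runs in one stage.

One thing remains. I go to the product end of the stretch and look at the same two bonds again, now as ring bonds, and at the energy beside them. At that end, 100% into the stretch of the path in which the bonds change, the electronic energy at B3LYP-D3(BJ)/def2-SVP in the gas phase stands at 27.5 kcal/mol below the complex of the two partners; C5-C9 is 1.53 Å long (bond order 0.96), O6-C1 is 1.59 Å long (0.86).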